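A: The forecaster saw the structures, the bonds that change, the level, the medium and the question, and no number from any calculation: no energy and no length. The reaction as drawn is `O(CC(F)(F)F)[C@]([O-:6])([NH2+:2]CCC)[C@@H]([C@@H](O)C(O)=O)OC(=O)c1n(Cc2ccc(cc2)F)ccc1.[nH:3]1[c:9](=[O:1])cccc1>>c1(F)ccc(cc1)Cn1c(C(O[C@@H]([C@]([NH:2]CCC)([OH:6])OCC(F)(F)F)[C@H](C(=O)O)O)=O)ccc1.[OH:1][c:9]1cccc[n:3]1`

B: Read me the structures as a forecaster would meet them.

A: In the substrate, N2 carries a propyl group, H2, a further hydrogen and a positive charge, and O6 carries a negative charge. N2 and O6 sit on one carbon, which also bears the trifluoroethoxy group. In the pyridone, H3 sits on N3, and C9 next to it holds O1 by a double bond.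

B: And what changes between the two sides?

A: O6-H3 and H2-O1 form, while N2-H2 and N3-H3 break. O1-C9 becomes a single bond. In kind, the step is a proton relay by way of 2-pyridone that turns a zwitterionic tetrahedral adduct into the neutral form.

B: What did the forecaster make of the charges?

A: The forecaster reasoned that separated charges on nearby atoms were very unfavourable in the gas phase. It reasoned that the alkoxide O6 was a strong base. It thought the adjacent trifluoroethoxy group would temper that somewhat. It judged the ammonium N2 to be a good acid. The forecaster pictured a shallow surface. It judged that zero-point softening of the moving protons and the free energy correction should bring the electronic barrier down.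

B: And the two proton transfers, how did it picture those?

A: The forecaster expected them to be concerted but asynchronous. It reasoned that the alkoxide should pull H3 first. That would leave a pyridonate-like unit facing the ammonium. The transition state should then sit near the transfer of H2 from N2 to O1. There H3 should lie mostly on O6, and N2-H2 should be clearly stretched.

B: Now the calculation.

A: OrbMol v2 (a neural network potential) yielded the energies and structures. Numbers mean gas-phase free energy (Grimme's treatment of low modes, 1 atm and 298 K), counted from the minimum at the start of the path; at the reactant end the molecules form a single complex.

B: How high is the step?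

A: The computed climb comes out as a barrier of 2.1 kcal/mol. The blind forecast of 3.0 kcal/mol for the barrier lay 0.9 kcal/mol too high. The start is one located arrangement of the partners, in one conformer, which need not be the lowest.

B: What of the bond between O6 and H3?

A: The optimised structures have O6-H3 of length 1.00 Å at the path's end and O6-H3 at 1.35 Å in the transition state. The forecast of 1.10 Å for O6-H3 was 0.25 Å too short.

B: And at the pyridone oxygen?

A: O6-H3 in the transition state, 1.35 Å, is longer than H2-O1, 1.11 Å. The other side of the relay has H2-O1 at 1.00 Å at the product end of the path.

B: What do the bond orders add at the transition state?

A: The bond orders are of Wiberg's kind, from GFN2-xTB. The two new bonds show an O6-H3 bond order of 0.29 at the saddle beside an H2-O1 bond order of 0.58. Within the pyridone, the computation finds an O1-C9 bond order of 1.27. The two bonds that break show an N2-H2 bond order of 0.29 beside an N3-H3 bond order of 0.59. The guess that H3 would move first did not hold: at the saddle H2 is further along, and H3 still lies mostly on N3.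

B: Then the lengths of those two bonds.

A: In the reactants the calculation shows N2-H2 of length 1.05 Å at the start of the path and N3-H3 at 1.04 Å at the path's reactant end. N3-H3 at the saddle, 1.17 Å, is shorter than N2-H2, 1.41 Å. The blind forecast of 1.22 Å for N2-H2 at the saddle was 0.19 Å too short. The potential approximates ωB97M-V in def2-TZVPD. To agree with DFT on steps of this kind, the energy of the saddle point was lowered by three tenths of a kcal/mol.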